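`CC(=O)c1ccc([N:6]([SiH3:3])[C:8](C)=[O:9])cc1>>CC(=O)c1ccc(/[N:6]=[C:8](\C)[O:9][SiH3:3])cc1`

`C[C:8](=[O:9])[N:6](c1ccccc1)[SiH3:3]>>C/[C:8]([O:9][SiH3:3])=[N:6]\c1ccccc1`

The two reactions shown share their class: either one, taken from left to right as drawn, is a 1,3-shift of a silyl group from nitrogen to oxygen.

Both the acetyl member and the hydrogen member are built on one framework: a benzene ring bound to N6, and C8 bearing a methyl group and O9. On the left-hand side of each reaction stands an amide: N6 carries the ring, the silyl group through Si3, and C8, while C8 is doubly bonded to O9. On the right-hand side stands its silylated isomer: Si3 is bound to O9, N6 carries the ring and a double bond to C8, and C8 holds O9 by a single bond. Between the two sides, Si3-O9 forms and Si3-N6 breaks. N6-C8 rises to a double bond, and C8-O9 drops to a single bond. The one group that is changed stands on the ring: the acetyl member has an acetyl group on the ring carbon para to the carbon bound to N6, and the hydrogen member has a hydrogen atom at that ring position. On both sides that position lies further off, with the ring between it and the atoms whose bonds change.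

For both members the reaction energy is taken between the reactant and the product, each at its lowest located minimum, right-hand side less left-hand side; the structures of reactants and products were optimised once, in the gas phase, and both media use them; two reaction energies within 1.0 kcal/mol of each other are too close to call; otherwise the more negative one is named as the lower; the four reaction energies are electronic energies, computed at B3LYP-D3(BJ)/def2-SVP. In the gas phase the reaction energy of the acetyl member is 1.7 kcal/mol and that of the hydrogen member 3.0 kcal/mol; the difference comes to 1.3 kcal/mol, and the lower value belongs to the acetyl member. Taken in a conductor-like polarizable continuum model of toluene, the reaction energy is 2.7 kcal/mol in the acetyl member's case and 4.1 kcal/mol in the hydrogen member's; the acetyl member's reaction energy is the lower of the two, by 1.4 kcal/mol. Run the hydrogen member's reaction forwards and the acetyl member's backwards, on paper: the energy of that exchange is the hydrogen member's reaction energy less the acetyl member's. Between the gas phase and the conductor-like model of toluene the shifts in reaction energy are +1.0 kcal/mol for the acetyl member, +1.1 kcal/mol for the hydrogen member; that takes the difference from +1.3 kcal/mol to +1.4 kcal/mol: a change of 0.1 kcal/mol. For 216 pairs from 160 reactions of the class, one reaction energy shifts by 1.1 kcal/mol and a pair's difference by 0.2 kcal/mol (median sizes); in eight pairs out of ten the difference changes by 0.3 kcal/mol at most; 95 pairs can be ranked in the gas phase, and in the conductor-like model of toluene the ranking is unchanged in 88, reversed in none and lost, as too close, in 7; this pair is part of that count. If the pair is a new one of this class, the difference in the gas phase serves as the estimate in the conductor-like model of toluene, to within 0.3 kcal/mol eight times out of ten; the ranking is kept in 88 of 95 ranked pairs; one reaction energy alone shifts by 1.1 kcal/mol in the median, at least double the 0.2 kcal/mol of a difference; agreement between the two settings is counted; the accuracy of the continuum model is a separate matter. For this pair the rule is off by 0.1 kcal/mol, a miss within the 0.3 kcal/mol that covers eight pairs in ten; in the gas phase as in the conductor-like model of toluene, the lower reaction energy belongs to the acetyl member.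

How often such an estimate holds was counted on some computed cases of the class; for further cases it may hold less often.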